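`C=C(O)[C:1]1=[CH:4][CH:12](N)[CH2:9]1>>C=C(O)[C:1](/[CH:4]=[CH:12]/N)=[CH2:9]` Notes to self, starting with the named atoms and what each one is in the first reaction. C1 is an alkene carbon of a cyclobutene ring. It has no hydrogen and carries the side chain, a vinyl unit whose inner carbon bears a hydroxy group (an enol). C4 is the other alkene carbon of the ring, with one hydrogen. C12 is the saturated ring carbon next to C4 and bears one hydrogen and the amino group. C9 is the ring methylene, joined to C12 on one side and to C1 on the other. The starting molecule is a four-membered ring with one double bond inside it and one in the side chain.

What changes: C12-C9 breaks, the one bond of the ring that is given up. C1-C4 drops to a single bond. C12-C4 rises to a double bond, and C9-C1 rises to a double bond. The product is an open chain. C9 is now a terminal methylene on C1. C12 is an alkene carbon that still bears the amino group, an enamine end, drawn with C1 and the nitrogen on opposite sides of the new double bond. The enol side chain goes through untouched. Every hydrogen stays on the atom where it started. At the saddle point the reacting atoms form a ring of four atoms.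

`C=C[CH:10](C)[C-:8]=[NH2+:5]>>C=C/[C:10](C)=[CH:8]/[NH2:5]` Now the named atoms of the second reaction. C10 is a saturated carbon with four different neighbours: a vinyl group, a methyl group, the hydrogen H10 and the carbon C8. C8 has no hydrogen at all. It is drawn with a formal negative charge and a double bond to N5. N5 is a nitrogen with two hydrogens and a formal positive charge. The molecule is an open chain, neutral overall, with the two charges drawn on neighbouring atoms.

What changes: C10-H10 breaks and C8-H10 forms, so H10 moves over to the neighbouring carbon. C10-C8 rises to a double bond. N5-C8 drops to a single bond. In the product both formal charges are gone. N5 is a plain amino group, C8 is an alkene carbon with the former H10 on it, and C10 keeps its vinyl and methyl groups. The new double bond stands next to the vinyl group, which gives a diene with an amino group at its end. At the saddle point three of the four named atoms form a ring, and a bond that changes lies outside it.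

Side by side, off the drawings. Alike: each reaction ends in an amino group on a carbon-carbon double bond joined to further double bonds, and each starting molecule has nine bonds to hydrogen when I count them atom by atom. Different: one starts from a ring and opens it, the other is a chain at both ends. One has an oxygen, the other has none. One is drawn with formal charges at the start, the other is drawn free of them. In the ring opening the carbon skeleton itself is cut, while in the hydrogen shift the chain of carbons and nitrogen stays joined the same way and a hydrogen changes place. Sorting the two by what moves, one or more of the bonds that form or break in the second reaction end at a hydrogen atom, in the first reaction none does; both start from one molecule and end as one.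

The level is ωB97M-V/def2-TZVP on geometries from B3LYP-D3(BJ)/def2-SVP in the gas phase throughout; each barrier is counted from the minimum at the reactant end of the path. Temperature 298.15 K; zero-point and thermal terms from a frequency calculation at B3LYP-D3(BJ)/def2-SVP. The barrier of the first reaction, kind by kind, in kcal/mol: 25.3 (electronic energy), 23.5 (with zero-point energy), 23.5 (enthalpy), 23.7 (free energy, harmonic, 1 atm), 23.6 (free energy, low modes after Grimme, 1 M). The second reaction's barrier in kcal/mol: electronic energy 24.3; with zero-point energy 21.4; enthalpy 21.3; free energy (harmonic, 1 atm) 21.8; free energy (low modes after Grimme, 1 M) 21.5. From 1 atm to 1 M neither free-energy barrier moves: in each reaction one species becomes one saddle point. Apart from the standard state, the last step moves the first reaction's barrier by about -0.1 and the second's by about -0.2 kcal/mol: the low modes' treatment after Grimme.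

Cyclobutene opening against its relatives: the first reaction's zero-point step, -1.8 kcal/mol, lies between the first and the last tenth of the 2,894 reactions from one molecule with no hydrogen among the atoms whose bonds form or break, whose changing bonds close a ring of four: median -1.9, first and last tenth -3.3 and -0.8 kcal/mol. Hydrogen shift against its relatives: among the 830 reactions from one molecule, where a hydrogen goes from carbon to carbon, the zero-point step has a median of -3.7 and its first and last tenth at -5.2 and -2.7 kcal/mol: the second reaction's, -2.9 kcal/mol, lies between these two tenths. Putting the ring opening beside the hydrogen shift, zero-point energy shifts the second reaction's barrier by -2.9 and the first reaction's by -1.8 kcal/mol; 1.1 kcal/mol lies between the two steps, and the lower one is the second reaction's. C10-H10 breaks in the hydrogen shift, and in the calculation the first reaction has nine modes above 2,500 cm-1 in the reactant and nine at the saddle point; the second has nine and eight; in both the first count equals the number of bonds to hydrogen atoms. Taking the ring opening and the hydrogen shift apart in the same way, the modes above 2,500 cm-1 move the first reaction's barrier by +0.7 and the second's by -3.9 kcal/mol: the second reaction's part is the lower by 4.6 kcal/mol; all other modes together move the first's by -2.5 and the second's by +1.0 kcal/mol. Pairs built like the present one, a hydrogen shift next to a change of the skeleton alone, have been counted: as in 79 of 100 pairs of this kind, the reaction with a hydrogen among the atoms whose bonds form or break has the lower zero-point step. The modes above 2,500 cm-1 are the stretches of the bonds to hydrogen; in the second reaction the hydrogen whose bond breaks has no such stretch at the saddle point, and that stretch's zero-point energy comes off the barrier. Ring opening and hydrogen shift, end to end: in electronic energy the two barriers lie within 1.0 kcal/mol of each other; in free energy (low modes after Grimme, 1 M) the first reaction's is the higher by 2.1 kcal/mol.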